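Look at the two four-membered rings on the board, `c1ccc([C:6]2=[N:2][C@H:4](C3CC3)[CH2:8]2)cc1` and `O=C[C@@H:4]1[CH2:8][C:6](c2ccccc2)=[N:2]1`. What can you read off them? In each, C6 carries a phenyl group and is double-bonded to N2. N2 is joined to C4, and C4 is joined through the methylene carbon C8 back to C6. The two molecules differ in one place, the group on C4: cyclopropyl in one, formyl in the other.

Where does that group sit relative to the reacting atoms? Directly on one of them. C4 is one end of C8-C4, the bond that breaks. Which other bonds change? In the same step, C8-C6 rises to a double bond, N2-C4 rises to a double bond, and C6-N2 drops to a single bond. The rings open to `C=C(/N=C\C1CC1)c1ccccc1` and `C=C(/N=C\C=O)c1ccccc1`.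

What would you expect from the structures alone? The forecaster pictured electron density from the stretching C8-C4 bond flowing into the empty pi orbital of the formyl group. The forecaster reasoned that the new N2-C4 double bond would come into conjugation with the carbonyl. The forecaster thought that the cyclopropyl group would offer mild donation through its bent bonds and no low-lying acceptor orbital. The formyl member was therefore expected to have the lower barrier. The forecaster judged that the identical ring in both members would temper the gap between the two barriers.

Energies are given in electronic energy at ωB97M-V/def2-TZVP//B3LYP-D3(BJ)/def2-SVP in the gas phase, unless something else is named, and a barrier is counted from the reactant at its lowest located minimum. On the order of the two members, the blind forecast that the formyl member would have the lower barrier holds: the barrier in electronic energy above the reactant at its lowest located minimum at ωB97M-V/def2-TZVP//B3LYP-D3(BJ)/def2-SVP in the gas phase for the formyl member, 36.0 kcal/mol, is lower than that for the cyclopropyl member, 40.3 kcal/mol. The blind forecast of 3.0 kcal/mol for the gap by which the formyl member would lie below the other, both barriers taken in electronic energy above the reactant at its lowest located minimum at ωB97M-V/def2-TZVP//B3LYP-D3(BJ)/def2-SVP in the gas phase, came out 1.3 kcal/mol too small, which counts as a hit.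

What does the change on C4 do to the barrier? Set side by side, the barrier in electronic energy above the reactant at its lowest located minimum at ωB97M-V/def2-TZVP//B3LYP-D3(BJ)/def2-SVP in the gas phase of the formyl member lies 4.3 kcal/mol below that of the cyclopropyl member. For comparison, the barrier in electronic energy above the reactant at its lowest located minimum at B3LYP-D3(BJ)/def2-SVP in the gas phase for the cyclopropyl member, 36.6 kcal/mol, is higher than that for the formyl member, 31.4 kcal/mol.

Where does each step end? The reaction energy in electronic energy between the separate, relaxed molecules of the two sides at ωB97M-V/def2-TZVP//B3LYP-D3(BJ)/def2-SVP in the gas phase for the cyclopropyl member, 0.0 kcal/mol, is lower than that for the formyl member, 4.3 kcal/mol.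

Now turn to the two transition states, and walk along the breaking bond one atom at a time. By bond order is meant the Wiberg bond order in the IAO basis, by charge the IAO charge, at B3LYP-D3(BJ)/def2-SVP. The transition state is central in both members. Start with the atom that carries the group: at C4, the charge on C4 at the transition state of the cyclopropyl member, 0.08 e, is more positive than that at the transition state of the formyl member, 0.00 e. Then move to the far end of the bond, where the charge on C8 at the transition state of the cyclopropyl member, -0.37 e, is more negative than that at the transition state of the formyl member, -0.30 e.

Does the charge on C8 at the transition state go along with the barrier here?

In this pair the lower barrier in electronic energy above the reactant at its lowest located minimum at ωB97M-V/def2-TZVP//B3LYP-D3(BJ)/def2-SVP in the gas phase goes with the less negative charge on C8 at the transition state.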